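`FC(F)(F)[C:2]1=[C:3](C(F)(F)F)[C@@:1]2(C3CC3)O[C@@H:6]1[CH:7]=[CH:5]2>>FC(F)(F)[C:2]#[C:3]C(F)(F)F.C1CC1[c:1]1o[cH:6][cH:7][cH:5]1`

`FC(F)(F)[C:2]1=[C:3](C(F)(F)F)[C@@H:1]2O[C@H:6]1[CH:7]=[CH:5]2>>FC(F)(F)[C:2]#[C:3]C(F)(F)F.o1[cH:1][cH:5][cH:7][cH:6]1`

Taken from left to right as drawn, each of the two reactions is a retro-Diels-Alder loss of an alkyne from a 7-oxanorbornadiene to a furan.

The cyclopropyl member and the hydrogen member share the same bridged frame and the same alkyne. On the left of each arrow stands one bicyclic molecule, in which an oxygen atom bridges C1 and C6. C2 and C3 are joined by a double bond, each carries a trifluoromethyl group, and they link C6 to C1 on one side. C7 and C5, also joined by a double bond, link C6 to C1 on the other side. On the right of each arrow stand two molecules: the alkyne with its two trifluoromethyl groups, and a furan, whose five-membered ring is made up of the oxygen, C1, C5, C7 and C6.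

Two bonds break, C1-C3 and C6-C2, so the alkyne and the ring are separate molecules. C2-C3 rises to a triple bond. In the ring, C1-C5 and C7-C6 each rise to a double bond, and C5-C7 drops to a single bond.

The one group that is changed stands on C1: a cyclopropyl ring in the cyclopropyl member, a hydrogen atom in the hydrogen member. C1 is an atom whose bonds change, being one end of both C1-C3 and C1-C5. On the right-hand side the group is still on C1, now a furan ring carbon bonded to the oxygen.

The same structures, optimised at B3LYP-D3(BJ)/def2-SVP, are used for both kinds of energy, and the harmonic frequencies come from that level; reaction energies are ranked with their signs, the more negative being the lower, and not ranked at 1.0 kcal/mol or less apart; neither the level nor the medium changes: each number is a reaction energy at B3LYP-D3(BJ)/def2-SVP in the gas phase; for both members the reaction energy is taken between the separate, relaxed molecules of the two sides, right-hand side less left-hand side; in the free energies the temperature is 298.15 K and each molecule is an ideal gas at 1 atm; two product molecules have more free motion than the one reactant had, and only the free energy counts that gain of entropy. In electronic energy, 24.7 kcal/mol is computed as the reaction energy of the cyclopropyl member, 23.4 kcal/mol as that of the hydrogen member; the two differ by 1.3 kcal/mol, with the hydrogen member the lower. The reaction energies in free energy are 7.5 kcal/mol (the cyclopropyl member) and 7.7 kcal/mol (the hydrogen member); with a difference of 0.2 kcal/mol no lower member is named. On paper, the hydrogen member's reaction forwards and the cyclopropyl member's backwards add up to an exchange, whose energy is the hydrogen member's reaction energy less the cyclopropyl member's. From electronic energy to free energy, -17.2 kcal/mol is the shift of the cyclopropyl member's reaction energy and -15.7 kcal/mol that of the hydrogen member's: the difference goes from -1.3 kcal/mol to +0.2 kcal/mol, a change of 1.5 kcal/mol. For this class the count runs over 202 pairs, which draw on 157 reactions: this change of the kind of energy shifts a reaction energy by 15.3 kcal/mol and the difference within a pair by 0.3 kcal/mol, median sizes; in eight pairs out of ten the difference changes by at most 1.3 kcal/mol; for the 108 pairs that can be ranked in electronic energy, the ranking in free energy is the same in 94, reversed in none and too close to call in 14; this pair is one of the pairs counted for the class. Given a further pair from this class, take the difference in free energy to be its value in electronic energy: within 1.3 kcal/mol of that value eight times out of ten; of the 108 ranked pairs the ranking survives in 94; for a single reaction energy the median shift is 15.3 kcal/mol: at least twice a difference's 0.3 kcal/mol; what is measured is the change of the kind of energy, not the error of the harmonic treatment. For this pair the rule is off by 1.5 kcal/mol, a miss outside the 1.3 kcal/mol that covers eight pairs in ten; the ranking that can be given in electronic energy, with the hydrogen member lower, is too close to call in free energy.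

How often such an estimate holds was counted on some computed cases of the class; for further cases it may hold less often.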